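`C/[N+:9]([O-:6])=[CH:1]/c1ccc(F)cc1.C/[CH:3]=[CH:5]/C=O>>C[N:9]1[O:6][C@H:5](C=O)[C@@H:3](C)[C@H:1]1c1ccc(F)cc1`

On the way to the transition state, is it the nitrogen of the nitrone group whose charge changes most toward the negative side?

The first partner, `C/[N+:9]([O-:6])=[CH:1]/c1ccc(F)cc1`, is a nitrone with a methyl group on nitrogen and a fluorophenyl ring on carbon. The second, `C/[CH:3]=[CH:5]/C=O`, is an alkene with a methyl group at one end and an aldehyde group at the other. In the product, `C[N:9]1[O:6][C@H:5](C=O)[C@@H:3](C)[C@H:1]1c1ccc(F)cc1`, a ring of five atoms has closed. Two bonds form: C1-C3 and O6-C5.

In the computed path, at the reactant end of the path the two partners lie side by side in one complex.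

In e, and in the order reactant end of the path, transition state, product end, the labelled atoms bear these IAO charges, at B3LYP-D3(BJ)/def2-SVP: C1 -0.09, -0.04, -0.01; N9 0.28, 0.18, -0.07; O6 -0.51, -0.38, -0.34; C3 -0.05, -0.12, -0.11; C5 -0.20, -0.15, 0.03.

N9 is the ring nitrogen of the product, drawn with a positive formal charge in the nitrone, between its methyl group, C1 and O6. The calculation finds that among the labelled atoms N9 has become more negative by 0.10 e on the way to the transition state, more than any other.

O6 is the oxide oxygen of the nitrone, drawn with a negative formal charge and bonded to N9 alone. By the computed charges, on the way to the transition state O6 has become more positive by 0.13 e: the largest such shift among the labelled atoms.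

Bond by bond, the Wiberg order (IAO basis, at B3LYP-D3(BJ)/def2-SVP) at the reactant end of the path, the transition state, the product end: C1-C3 0.01, 0.52, 0.95; O6-C5 0.00, 0.30, 0.93; C1-N9 1.50, 1.21, 0.99; C3-C5 1.81, 1.35, 0.98; N9-O6 1.28, 1.27, 0.95.

C1-C3 joins the carbon that bears the fluorophenyl ring to the alkene carbon that bears the methyl group. O6-C5 joins the oxide oxygen to the alkene carbon next to the aldehyde group. By the Wiberg orders, of the bonds that form or break, C1-C3, which forms, has come furthest at the transition state, 54% of its change in bond order, and O6-C5, which forms, least, 32%.

The synchronicity at the transition state is 0.75: it is counted only over the bonds that form or break (C1-C3 and O6-C5), not over those that only change their order, and 1 would mean that all of them have gone through the same share of their change in bond order.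

Reactant end of the path, transition state, product end: in that order, the sum of the Wiberg orders of the changing bonds that end at one atom: N9 (C1-N9 and N9-O6): 2.78, 2.48, 1.94, the transition state's neither the lowest nor the highest of the three by as much as 0.10; O6 (O6-C5 and N9-O6): 1.28, 1.57, 1.88, the transition state's neither the lowest nor the highest of the three by as much as 0.10.

The reacting atoms form a ring of five atoms at the endo transition state, and passing through it takes a 15.1 kcal/mol barrier in electronic energy above the separated molecules at ωB97M-V/def2-TZVP//B3LYP-D3(BJ)/def2-SVP in the gas phase.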